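`COC[CH2:7][OH:9].C[C:1](C(F)(F)F)=[O:2]>>COC[CH:7]=[O:9].C[C@H:1](C(F)(F)F)[OH:2]`

`C1CC1[CH2:7][OH:9].C[C:1](C(F)(F)F)=[O:2]>>C1CC1[CH:7]=[O:9].C[C@H:1](C(F)(F)F)[OH:2]`

The pair shown is made of two reactions of a single class: from left to right as drawn, an uncatalysed transfer of two hydrogens from an alcohol to a carbonyl group each time.

One group is changed between the two structures: the methoxymethyl member carries a methoxymethyl group on C7, and the cyclopropyl member carries a cyclopropyl group on that same carbon. On the left-hand side of each reaction stand two molecules: a primary alcohol, with C7 bearing H7 and the hydroxyl oxygen O9, which bears H9, and a ketone whose carbonyl carbon C1 carries a methyl and a trifluoromethyl group, with O2 as its carbonyl oxygen. On the right-hand side stand an aldehyde, with C7 as its carbonyl carbon and O9 as its carbonyl oxygen, and a secondary alcohol, with the former H7 on C1 and the former H9 on O2. In both members H7-C1 and H9-O2 are new bonds, H7-C7 and O9-H9 are gone, C7-O9 rises to a double bond and C1-O2 drops to a single bond. The changed group stands directly on C7 on each side: on the alcohol carbon at the left, on the aldehyde carbon at the right. In the methoxymethyl group a methylene carbon is the atom bonded to C7, and the methoxy oxygen stands one atom further off. The cyclopropyl group is a ring of three carbons. One of them is the atom bonded to C7.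

The four reaction energies are electronic energies, computed at B3LYP-D3(BJ)/def2-SVP; the same structures, those optimised in the gas phase, are used in both media; lower means more negative or less positive, and a lower member is named only where the two differ by more than 1.0 kcal/mol; right-hand side less left-hand side, taken between the separate, relaxed molecules of the two sides: that is either member's reaction energy. For the reaction energy in the gas phase the calculation returns -1.0 kcal/mol for the methoxymethyl member and -8.5 kcal/mol for the cyclopropyl member; the cyclopropyl member's reaction energy is the lower of the two, by 7.5 kcal/mol. The reaction energies in a conductor-like polarizable continuum model of acetonitrile are -2.8 kcal/mol (the methoxymethyl member) and -8.8 kcal/mol (the cyclopropyl member): the cyclopropyl member is lower in reaction energy by 6.0 kcal/mol. Run the cyclopropyl member's reaction forwards and the methoxymethyl member's backwards, on paper: the energy of that exchange is the cyclopropyl member's reaction energy less the methoxymethyl member's. On going from the gas phase to the conductor-like model of acetonitrile the reaction energy of the methoxymethyl member shifts by -1.8 kcal/mol, the one of the cyclopropyl member by -0.3 kcal/mol: the difference goes from -7.5 kcal/mol to -6.0 kcal/mol, a change of 1.5 kcal/mol. For 242 pairs from 215 reactions of the class, a reaction energy shifts by 0.8 kcal/mol in the median, a difference by 0.5 kcal/mol (sizes only); eight in ten differences change by 1.1 kcal/mol at most; a lower member is named in the gas phase in 153 pairs; in the conductor-like model of acetonitrile that member stays lower in 143, gives way in none, and the call is too close in 10; that count includes this pair. If a further pair from the class is to be judged, the difference in the gas phase serves as the estimate in the conductor-like model of acetonitrile, to within 1.1 kcal/mol eight times out of ten; of the 153 ranked pairs the ranking survives in 143; for a single reaction energy the median shift is 0.8 kcal/mol, above the difference's 0.5 kcal/mol yet under two times that; agreement between the two settings is counted; the accuracy of the continuum model is a separate matter. For this pair the rule is off by 1.5 kcal/mol, a miss outside the 1.1 kcal/mol that covers eight pairs in ten; the cyclopropyl member stays the lower member, in the gas phase and in the conductor-like model of acetonitrile.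

How often such an estimate holds was counted on some computed cases of the class; for further cases it may hold less often.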